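What barrier does this ring closure have in each of two kinds of calculation, and what allowance belongs on a next step of its class?

Let us start from the groups that sit on the reacting atoms in the drawing: `C[Si](C)(C)C[C:4]#[N+:2][CH-:9][C:5](C)=[O:7]>>C[Si](C)(C)C[c:4]1[o:7][c:5](C)[cH:9][n:2]1`. The step drawn here, read from left to right, is a ring closure of a C-acyl nitrile ylide to an oxazole.

The reactant is an open chain that carries formal charges of both signs. C4 bears a trimethylsilylmethyl group and is joined to N2 by a triple bond. N2 carries the positive charge and is bonded to C9, which carries the negative charge and one hydrogen. Next to C9 stands C5, the carbonyl carbon of an acetyl group: it bears a methyl group and a double bond to O7. C4 and O7 are the two ends of the chain C4, N2, C9, C5, O7, and the step joins them: C4-O7 forms. C5-O7 drops to a single bond, C9-C5 rises to a double bond, and the triple bond C4-N2 becomes a double bond. The neutral product has a five-membered ring in which C4 bears O7, N2 and the silylmethyl group, and C5 bears O7, C9 and the methyl group.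

Barriers from the reactant at its lowest located minimum, in electronic energy, in the gas phase, on geometries optimised at B3LYP-D3(BJ)/def2-SVP. This step's barrier reads 2.0 kcal/mol at B3LYP-D3(BJ)/def2-SVP and 2.2 kcal/mol at B3LYP-D3(BJ)/def2-TZVP, a move by +0.2 kcal/mol. The moves of 53 steps computed alike in its class have the median +0.3 kcal/mol; eight of ten are found in the span from -0.2 kcal/mol to +0.7 kcal/mol: this step lies inside that span. At +0.3 kcal/mol the class's median move adds little, so the allowance matters most; for a next step computed alike expect the barrier at B3LYP-D3(BJ)/def2-TZVP within 0.5 kcal/mol of its barrier at B3LYP-D3(BJ)/def2-SVP plus the class's median: among the steps counted the allowance covered eight of ten or more. With nothing added this step's barriers at B3LYP-D3(BJ)/def2-SVP and at B3LYP-D3(BJ)/def2-TZVP lie 0.2 kcal/mol apart; after the median is added the sum, 2.3 kcal/mol, stands 0.1 kcal/mol away, within the allowance. This step is one of the 53 steps counted.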